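Let us put both structures on the board and read them slowly. The reactant is `C=[C:1](C)/[N+:7]([O-:8])=[N:2]/C`. C1 is the inner carbon of an isopropenyl group: it carries a methyl group, a double bond to a terminal methylene carbon, and a single bond to N7. N7 bears the formal positive charge, holds O8 as the formally negative oxygen, and is doubly bonded to N2. N2 in turn carries a methyl group of its own.

Now the product, `C=[C:1](C)[N:2](C)[N:7]=[O:8]`. The isopropenyl group is still intact, with its methyl group and its methylene end, but C1 is now attached to N2. N2 keeps its methyl group and is singly bonded to N7, and N7 is drawn with a double bond to O8 and with no formal charge left on either atom.

So what has to happen is a shift of the isopropenyl carbon from one nitrogen to its neighbour. C1-N7 breaks. N2-C1 forms. As drawn, N7-O8 rises to a double bond. All three atoms of the migration, C1, N7 and N2, are already linked in a chain in the reactant, so the carbon moves between adjacent atoms.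

What do we want to know? Where on the path does the transition state lie? Do the bond changes run in a single sweep or in separate phases? How high is the climb? And where do the atoms stand at the two ends of the stretch in which the bonds change?

Two conventions, so that we all read the numbers the same way: the bond orders are of Wiberg's kind, in the IAO basis, and energies are given in electronic energy at B3LYP-D3(BJ)/def2-SVP in the gas phase, unless something else is named, and a barrier is counted from the minimum at the reactant end of the path.

We begin at the reactant end and look at the two distances from C1, the one to N7 and the one to N2. In the calculation, at 1% of the stretch of the path in which the bonds change the electronic energy at B3LYP-D3(BJ)/def2-SVP in the gas phase is 31.2 kcal/mol above the minimum at the reactant end of the path, with N2-C1 at 2.14 Å (bond order 0.04), C1-N7 at 1.51 Å (0.87).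

Next we look for the top of the path. Computed along the coordinate, the transition state lies at 26% of the stretch of the path in which the bonds change. We want the same two distances there: at 26% of the stretch of the path in which the bonds change the electronic energy at B3LYP-D3(BJ)/def2-SVP in the gas phase is 54.4 kcal/mol above the minimum at the reactant end of the path, with N2-C1 at 1.78 Å (bond order 0.48), C1-N7 at 1.64 Å (0.59). On the question of character, judged by how far the bond changes have come, the transition state is central.

Then the shape of the whole change. Along the path the bonds change in one stage. For each of the two bonds we can mark a midpoint: N2-C1 is half changed at 28% of the stretch of the path in which the bonds change, and C1-N7 is half changed at 31% of that stretch.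

Now the height. For the shift of C1 the path itself has a barrier in electronic energy above the minimum at the reactant end of the path at B3LYP-D3(BJ)/def2-SVP in the gas phase that comes to 54.4 kcal/mol. Single-point energies on the same geometries yield a barrier in electronic energy above the minimum at the reactant end of the path at ωB97M-V/def2-TZVP//B3LYP-D3(BJ)/def2-SVP in the gas phase that comes to 53.5 kcal/mol.

What remains is the product end, where we ask once again how C1 stands to its two nitrogen neighbours and what the energy is there: at 100% of the stretch of the path in which the bonds change the electronic energy at B3LYP-D3(BJ)/def2-SVP in the gas phase is 0.9 kcal/mol above the minimum at the reactant end of the path, with N2-C1 at 1.45 Å (bond order 0.97), C1-N7 at 2.30 Å (0.01).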